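The drawn structures set the case: `[C@@H]12[C@@H](C3=C1/C(CO)=C\C=C/[C@H]([C@@H]3c1ccccc1)C([OH:5])(C)C)OC(C)(C)O2.[C:8](C)(=O)[n+:3]1ccc(cc1)N(C)C.[O-:6]C(=O)C>>O=[C:8]([O:5]C(C)([C@H]1[C@H](c2ccccc2)C2[C@H]3OC(O[C@H]3C=2/C(=C\C=C/1)CO)(C)C)C)C.[OH:6]C(C)=O.c1[n:3]ccc(c1)N(C)C`. On the left, the substrate carries a tertiary hydroxyl group, with H5 on O5 and two methyl groups on the carbon bearing O5. The acetyl dimethylaminopyridinium has its acetyl carbon C8 bonded to the ring nitrogen N3, which bears the formal positive charge. The acetate bears its negative charge on O6. On the right, O5 is bonded to C8 in an ester group, the former H5 sits on O6, and N3 belongs to a neutral pyridine ring. Thus O5-C8 and H5-O6 form, while C8-N3 and O5-H5 break.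

As drawn, the step is an acyl transfer from an acyl pyridinium ion to an alcohol, with a carboxylate taking the proton.

The forecaster was shown the structures, the bonds that change, the method and what was asked, but no number. The forecaster reasoned that the acyl pyridinium was a very good electrophile. An electrophile of that kind should help to keep the barrier down. Against this, the forecaster thought that a tertiary oxygen next to a ring carbon would pay a cost in approaching C8. The forecaster also expected the Coulomb attraction of a tight ion pair to need partial reorganising. For the proton, the forecaster reasoned that the alcohol would be a poor nucleophile until it had lost much of its proton. The O5-H5 bond should therefore be clearly stretched at the transition state, with H5 shared between O5 and O6. The forecaster expected C8-N3 to be considerably lengthened there too. The pyridine should be an excellent leaving group once C8 gained electron density from the attacking oxygen.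

The neural network potential OrbMol v2 gave both energies and geometries. The potential imitates ωB97M-V with def2-TZVPD. A small network trained on related steps at the potential's target DFT level corrected each electronic energy. Gas-phase electronic energy is meant, measured from the minimum at the start of the path; at the reactant end the molecules form one complex.

For the step as a whole, the calculation yields a -14.5 kcal/mol reaction energy, from one end of the path to the other, with the products still together as one complex. The saddle point between the two sides comes out as a barrier of 12.4 kcal/mol. The blind guess of 15.0 kcal/mol for the barrier was 2.6 kcal/mol too high. The start is one located arrangement of the partners, in one conformer, which need not be the lowest.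

Around C8, the forming bond shows O5-C8 measuring 1.90 Å at the transition state, and the ester group of the product has an O5-C8 separation of 1.35 Å at the end of the path. The bond to the ring nitrogen has C8-N3 measuring 1.46 Å at the reactant end and a C8-N3 distance of 1.55 Å in the transition state. The guess of 1.95 Å for C8-N3 was 0.40 Å too long.

The bond orders are Wiberg's, computed with GFN2-xTB. On that measure, C8 carries an O5-C8 bond order of 0.40 at the saddle point and a C8-N3 bond order of 0.79. The proton between the two oxygens shows an H5-O6 bond order of 0.58 and an O5-H5 bond order of 0.24.

The new bond to H5 stands at an H5-O6 distance of 1.09 Å at the saddle, and the acid in the product has H5-O6 measuring 0.98 Å in the path's last minimum. The bond that H5 gives up has O5-H5 at 0.99 Å at the path's start and an O5-H5 distance of 1.37 Å in the transition structure. The forecast of 1.15 Å for O5-H5 ended up 0.22 Å too short. Zero-point energy is missing from the electronic energies, and a hydrogen moves in this step. At the end of this path the pyridine has left the carbon; a shallow tetrahedral adduct on the way is not ruled out at the reference level.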